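The case for discussion is the single step `C=C[N:6]=[N+:7]=[N-:3].N#C[C:4](C#N)=[CH2:5]>>C=C[N:6]1[N:7]=[N:3][CH2:5][C:4]1(C#N)C#N`. Start with the substituents at the reacting atoms. On the azide, a vinyl group sits on N6, which is bonded to N7, and N7 is bonded to the terminal nitrogen N3. On the alkene, C4 carries two cyano groups, while C5 is a methylene end with hydrogens alone. The drawing pairs these ends crosswise: N6-C4 forms and N3-C5 forms. The nitrogen with the vinyl group and the carbon with the two cyano groups are therefore bonded to each other in the product, whose ring has five atoms. In the same step, C4-C5 drops to a single bond, and N6-N7 drops to a single bond. As drawn, from left to right, this step is a 1,3-dipolar cycloaddition of an azide to an alkene.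

How high is the barrier to this change? Is that height one number, or does it depend on the kind of energy quoted? And what becomes of it when the geometries stay the same and the level of theory is replaced?

Unless something else is named, barriers are counted from the separated molecules and given in electronic energy, in the gas phase, at ωB97M-V/def2-TZVP//B3LYP-D3(BJ)/def2-SVP. For this saddle point the calculation gives a 19.6 kcal/mol barrier in electronic energy above the separated molecules at ωB97M-V/def2-TZVP//B3LYP-D3(BJ)/def2-SVP in the gas phase. Next comes a 20.4 kcal/mol barrier in electronic energy with zero-point energy above the separated molecules at ωB97M-V/def2-TZVP//B3LYP-D3(BJ)/def2-SVP in the gas phase.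

The enthalpy of activation is the enthalpy difference between the saddle point and the starting molecules, which corrects the electronic energy difference for zero-point energy, thermal motion and pressure-volume work. Here that quantity appears as a 20.0 kcal/mol barrier in enthalpy above the separated molecules at ωB97M-V/def2-TZVP//B3LYP-D3(BJ)/def2-SVP in the gas phase.

Free energy comes next, with a 32.3 kcal/mol barrier in free energy (harmonic, 1 atm) above the separated molecules at ωB97M-V/def2-TZVP//B3LYP-D3(BJ)/def2-SVP in the gas phase. The low modes then receive their own treatment in a 33.1 kcal/mol barrier in free energy (low modes after Grimme, 1 atm) above the separated molecules at ωB97M-V/def2-TZVP//B3LYP-D3(BJ)/def2-SVP in the gas phase. The last choice among the kinds is the standard state, which appears in a 30.4 kcal/mol barrier in free energy (harmonic, 1 M) above the separated molecules at ωB97M-V/def2-TZVP//B3LYP-D3(BJ)/def2-SVP in the gas phase. Both choices applied to the same saddle point yield a 31.2 kcal/mol barrier in free energy (low modes after Grimme, 1 M) above the separated molecules at ωB97M-V/def2-TZVP//B3LYP-D3(BJ)/def2-SVP in the gas phase.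

Now the level of theory, with each structure held as it stands. Side by side, on the geometries optimised at B3LYP-D3(BJ)/def2-SVP, the saddle point's and those of the minima on both sides, the barrier in electronic energy above the separated molecules in the gas phase comes to 12.6 kcal/mol at B3LYP-D3(BJ)/def2-SVP, 11.6 kcal/mol at PBE0-D3(BJ)/def2-SVP, 14.4 kcal/mol at PBE0-D3(BJ)/def2-TZVP and 19.6 kcal/mol at ωB97M-V/def2-TZVP. Read as a single shift, going from B3LYP-D3(BJ)/def2-SVP to PBE0-D3(BJ)/def2-TZVP//B3LYP-D3(BJ)/def2-SVP, in electronic energy in the gas phase, raises the barrier, counted from the separated molecules, by 1.8 kcal/mol.

Where does the path end? The step has a reaction energy of -10.6 kcal/mol in electronic energy between the minima at the two ends of the path at B3LYP-D3(BJ)/def2-SVP in the gas phase. The calculation also finds a reaction energy of -16.1 kcal/mol in electronic energy between the minima at the two ends of the path at ωB97M-V/def2-TZVP//B3LYP-D3(BJ)/def2-SVP in the gas phase.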